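`F/[CH:6]=[CH:5]/[CH:8]=[CH2:4].COC(=O)[C:3](CO)=[CH2:7]>>COC(=O)[C@@:3]1(CO)[C@@H:6](F)[CH:5]=[CH:8][CH2:4][CH2:7]1`

`F/[CH:6]=[CH:5]/[CH:8]=[CH2:4].COC(=O)[C:3](F)=[CH2:7]>>COC(=O)[C@:3]1(F)[C@H:6](F)[CH:5]=[CH:8][CH2:4][CH2:7]1`

Each of the two reactions drawn here, read from left to right, is a Diels-Alder reaction.

Same in both reactions: the diene, a four-carbon chain with fluorine on its end carbon C6, drawn with double bonds at C5-C6 and C4-C8 and a single bond at C8-C5. Also the same: the skeleton of the partner, a methyl acrylate with its alkene at C7-C3, a bare methylene end at C7, and the ester group on C3. The bond changes are shared too. Two bonds form, C4-C7 and C6-C3, and no bond breaks as drawn. C5-C6, C4-C8 and C7-C3 each drop to a single bond, and C8-C5 rises to a double bond.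

One group differs, the second substituent on C3. In the hydroxymethyl member C3 carries a hydroxymethyl group, with its oxygen two bonds away from C3; in the fluoro member C3 carries fluorine directly. Either way the changed group stands on a reacting atom. C3 is one end of the new bond C6-C3. Each product is a cyclohexene, a ring of six carbons: C3, C6, C5, C8, C4, C7. Its one ring double bond is C8-C5. C3 holds the ester group and the varied group, and the neighbouring ring carbon C6 holds the fluorine from the diene.

Either member's barrier starts from the separated molecules; all barriers here are electronic energies from one level, B3LYP-D3(BJ)/def2-SVP; a gap is called only where it is larger than 1.0 kcal/mol; both media use one set of geometries, optimised in the gas phase.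

The hydroxymethyl member's barrier stands at 7.5 kcal/mol and the fluoro member's at 10.6 kcal/mol in the gas phase; the gap is 3.1 kcal/mol, and the lower barrier is the hydroxymethyl member's.

For the hydroxymethyl member the barrier in a conductor-like polarizable continuum model of acetonitrile is 7.9 kcal/mol, for the fluoro member it is 10.4 kcal/mol, a gap of 2.5 kcal/mol with the hydroxymethyl member as the lower.

The change from the gas phase to the conductor-like model of acetonitrile moves the hydroxymethyl member's barrier by +0.4 kcal/mol and the fluoro member's by -0.2 kcal/mol; the gap between the two, counted as the fluoro member's barrier less the hydroxymethyl member's, changes from +3.1 kcal/mol to +2.5 kcal/mol, by 0.6 kcal/mol.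

With 3,860 pairs of 4,097 reactions of this class counted, the same change of medium moves a barrier by 0.8 kcal/mol in the median and a pair's gap by 0.4 kcal/mol, sizes without sign; eight of ten gaps move by 1.0 kcal/mol or less; taken over the 2,234 pairs whose gap is called in the gas phase: the same order in the conductor-like model of acetonitrile in 1,898, the other order in 3, too close to call in 333; this pair is one of those counted.

If a further pair of this class is in question, what the gap is in the gas phase serves as the estimate in the conductor-like model of acetonitrile, and eight of ten stay within 1.0 kcal/mol of that; against a gap's 0.4 kcal/mol, a barrier's own median move is 0.8 kcal/mol: twice as much or more; these numbers are on the change of medium alone, not on how true the continuum model is.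

This pair's gap moves by 0.6 kcal/mol, within the allowance of 1.0 kcal/mol; the order of the two holds, with the hydroxymethyl member the lower in the gas phase as in the conductor-like model of acetonitrile.

How often such an estimate holds was counted on some computed cases of the class; for further cases it may hold less often.

With the geometries unchanged, a better level, ωB97M-V/def2-TZVP, gives gas-phase barriers of 17.0 kcal/mol for the hydroxymethyl member and 18.7 kcal/mol for the fluoro member.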